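A: Start with `[H]/[N:6]=[CH:5]/C[CH2:7][NH:2][NH2:1]`. At one end sits an imine: N6 carries one hydrogen and is double-bonded to C5, which carries one hydrogen as well. At the other end sits a hydrazine unit: N2 is bonded to the methylene carbon C7 and to N1, and N1 is the terminal amino nitrogen that holds H1. One unlabelled methylene group links C5 and C7.

B: And the products?

A: `C1[CH:5]([NH2:6])[CH2:7]1` and `[H]/[N:1]=[N:2]\[H]`. Read against the reactant, four bonds are rewritten. C7-C5 forms, and with the linking methylene that closes a three-membered carbon ring in the product. N6-H1 forms, so the imine nitrogen ends as an amino group on that ring. C7-N2 breaks, which releases the two nitrogens as a separate molecule. N1-H1 breaks.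

B: What about the two bonds that stay but change their drawing?

A: N2-N1 rises to a double bond. C5-N6 drops to a single bond.

B: So six atoms take part: C5, N6, H1, N1, N2, C7. How are they arranged at the saddle point?

A: There the reacting atoms form a ring of six atoms. All the changes belong to this one step.

B: Then the open questions. How high is the climb to that saddle point? And how much does the number move when the same structures are handed to another functional and another basis set?

A: A convention comes before any number: unless something else is named, an energy here is an electronic energy at B3LYP-D3(BJ)/def2-SVP in the gas phase, and a barrier is counted from the minimum at the reactant end of the path. The geometries come from that level; the other levels are single points on them.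

B: Give me the geometry's own level, then.

A: The calculation gives a barrier of 72.1 kcal/mol in electronic energy above the minimum at the reactant end of the path at B3LYP-D3(BJ)/def2-SVP in the gas phase.

B: And the remaining levels, one functional after another?

A: The calculation then gives a barrier of 72.9 kcal/mol in electronic energy above the minimum at the reactant end of the path at B3LYP/def2-SVP//B3LYP-D3(BJ)/def2-SVP in the gas phase. Next comes a barrier of 81.8 kcal/mol in electronic energy above the minimum at the reactant end of the path at M06-2X/def2-TZVP//B3LYP-D3(BJ)/def2-SVP in the gas phase. The last level yields a barrier of 81.5 kcal/mol in electronic energy above the minimum at the reactant end of the path at ωB97M-V/def2-TZVP//B3LYP-D3(BJ)/def2-SVP in the gas phase.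

B: Where does the product side lie at the same four levels?

A: For the geometry's own level the calculation gives a reaction energy of 35.4 kcal/mol in electronic energy between the minima at the two ends of the path at B3LYP-D3(BJ)/def2-SVP in the gas phase. Then it gives a reaction energy of 33.4 kcal/mol in electronic energy between the minima at the two ends of the path at B3LYP/def2-SVP//B3LYP-D3(BJ)/def2-SVP in the gas phase. After that comes a reaction energy of 32.9 kcal/mol in electronic energy between the minima at the two ends of the path at M06-2X/def2-TZVP//B3LYP-D3(BJ)/def2-SVP in the gas phase, and finally a reaction energy of 33.0 kcal/mol in electronic energy between the minima at the two ends of the path at ωB97M-V/def2-TZVP//B3LYP-D3(BJ)/def2-SVP in the gas phase.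

B: Now the barrier shifts against the geometry's own level, in the same order.

A: According to the calculation, going from B3LYP-D3(BJ)/def2-SVP to B3LYP/def2-SVP//B3LYP-D3(BJ)/def2-SVP, in electronic energy in the gas phase, moves the barrier, counted from the minimum at the reactant end of the path, by 0.8 kcal/mol, which counts as about the same. Going from B3LYP-D3(BJ)/def2-SVP to M06-2X/def2-TZVP//B3LYP-D3(BJ)/def2-SVP, in electronic energy in the gas phase, raises the barrier, counted from the minimum at the reactant end of the path, by 9.7 kcal/mol. Going from B3LYP-D3(BJ)/def2-SVP to ωB97M-V/def2-TZVP//B3LYP-D3(BJ)/def2-SVP, in electronic energy in the gas phase, raises the barrier, counted from the minimum at the reactant end of the path, by 9.5 kcal/mol.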